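How high is the barrier for this step, and what does its transition state look like?

Start with what the forecaster could see: the structures, the bonds that change, the level, the medium and the question. What it could not see was any number from the calculation. Here is the step as drawn: `CC(=O)Oc1ccc([C:9]#[N+:8][S-:3])cc1.CO[CH:7]=[CH2:1]>>CO[C@@H:7]1[C:9](c2ccc(OC(C)=O)cc2)=[N:8][S:3][CH2:1]1`. As drawn, from left to right, this step is a 1,3-dipolar cycloaddition of a nitrile sulfide to an alkene. Partner A is `CC(=O)Oc1ccc([C:9]#[N+:8][S-:3])cc1`, which bears S3, N8 and C9, and partner B is `[CH2:1]=[CH:7]OC`, which bears C1 and C7.

Now read the drawing slowly. In partner A, C9 carries the benzene ring with its ester group and is triple-bonded to N8, and N8 is joined to S3. The drawing puts a positive charge on N8 and a negative charge on S3. In partner B, C7 bears the methoxy group and C1 is the methylene end. Two bonds form, C9-C7 and S3-C1. C7-C1 drops to a single bond, and C9-N8 drops from a triple to a double bond. The product holds a five-membered ring.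

From there the forecaster began to reason. The forecaster reasoned that the methoxy group would make C1 the electron-rich end of the double bond. It reasoned that the sulfur end of the dipole would be the nucleophilic terminus. The forecaster judged that joining S3 to C1 paired two nucleophilic ends. The forecaster concluded that this mismatch would push the barrier up, and that the reactive dipole would keep the climb within bounds. It also expected the conjugated ring to raise the barrier slightly. For the geometry, the forecaster expected C9-C7 to be the shorter contact and S3-C1 the longer one. That was expected because the methoxy group should stabilise positive character at C7 and the sulfur should be a weak electrophile. The forecaster expected a strongly exothermic step, so the transition state should sit early.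

Now to the calculation, and the energies come with one convention: energies are given in electronic energy at ωB97M-V/def2-TZVP//B3LYP-D3(BJ)/def2-SVP in the gas phase, unless something else is named, and a barrier is counted from the separated molecules. A first figure is a barrier of 8.2 kcal/mol in electronic energy above the separated molecules at B3LYP-D3(BJ)/def2-SVP in the gas phase. The reference figure for your question is a barrier of 13.3 kcal/mol in electronic energy above the separated molecules at ωB97M-V/def2-TZVP//B3LYP-D3(BJ)/def2-SVP in the gas phase. The blind forecast of 16.0 kcal/mol for the barrier in electronic energy above the separated molecules at ωB97M-V/def2-TZVP//B3LYP-D3(BJ)/def2-SVP in the gas phase was 2.7 kcal/mol too high.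

Next, take the cost of reshaping the two molecules. The electronic distortion energy of partner A at B3LYP-D3(BJ)/def2-SVP in the gas phase, 19.8 kcal/mol, is larger than that of partner B, 7.9 kcal/mol. Between the two the calculation finds an electronic interaction energy of -19.6 kcal/mol between the two distorted partners at the transition state at B3LYP-D3(BJ)/def2-SVP in the gas phase. On the frontier orbitals, the gap from the HOMO of partner A to the LUMO of partner B at B3LYP-D3(BJ)/def2-SVP, 6.6 eV, is larger than the gap from the HOMO of partner B to the LUMO of partner A at B3LYP-D3(BJ)/def2-SVP, 4.4 eV. For the whole step there is a reaction energy in electronic energy between the separate, relaxed molecules of the two sides at ωB97M-V/def2-TZVP//B3LYP-D3(BJ)/def2-SVP in the gas phase that comes to -47.2 kcal/mol.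

Turn now to the geometry of the saddle point, one contact at a time. The optimised structure has C9-C7 at 2.19 Å at the transition state. The forecast of 2.22 Å for C9-C7 was 0.03 Å too long, which counts as a hit. The sulfur contact stands at S3-C1 at 2.65 Å. The forecast of 2.50 Å for S3-C1 was 0.15 Å too short, which counts as a hit. For comparison, the finished ring has C9-C7 at 1.54 Å at the product end of the path and S3-C1 at 1.84 Å.

Lengths are one measure, and electron sharing is another. Here bond orders are Wiberg bond orders in the IAO basis and charges are IAO charges, at B3LYP-D3(BJ)/def2-SVP. The bond order of C9-C7 at the transition state, 0.32, and that of S3-C1, 0.30, are about the same. In the bonds that the two reactants bring along, the saddle point has a C9-N8 bond order of 2.07 at the transition state and a C7-C1 bond order of 1.54.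

How far have the new bonds come by then? C9-C7 has made 34% of its change in bond order, and S3-C1 has made 31% of its change in bond order. The two forming bonds have made 32% of their change in bond order on average. Along the path the bonds change in one stage. The blind forecast that the transition state would be early holds: the saddle point is early.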